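`o1[cH:2][cH:7][cH:1][cH:3]1.COC(=O)[C:5](Br)=[CH2:4]`

Start with the bonds, and keep your eye on the labels. Two new bonds are needed: C2-C4 forms and C3-C5 forms. Where do these atoms sit? C2 and C3 are the two ring carbons next to the oxygen of `o1[cH:2][cH:7][cH:1][cH:3]1`. C4 is the methylene end of `COC(=O)[C:5](Br)=[CH2:4]`, and C5 is the alkene carbon that carries both the bromine and the ester group. The bond C4-C5 drops to a single bond. Inside the five-membered ring, C2-C7 drops to a single bond, and C1-C3 drops to a single bond. The bond C7-C1 rises to a double bond. What comes out? The bicyclic ether `COC(=O)[C@@:5]1(Br)[C@H:3]2O[C@H:2]([CH:7]=[CH:1]2)[CH2:4]1`, in which the oxygen bridges C2 and C3.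

Now picture the saddle point. The reacting atoms C2, C7, C1, C3, C5 and C4 form a ring of six atoms there, and the approach located in the calculation is the exo one, with the ester s-cis.

How high is the barrier, and how does that number depend on the level named beside it? You need a convention for that question: barriers are counted from the separated molecules; unless something else is named they are given in electronic energy, in the gas phase, at B3LYP-D3(BJ)/def2-SVP. The saddle point and the minima on both sides were optimised at that level, and every other level is a single point on those structures. The geometry's own level yields a 14.3 kcal/mol barrier in electronic energy above the separated molecules at B3LYP-D3(BJ)/def2-SVP in the gas phase. For the whole step it returns a reaction energy of -10.8 kcal/mol in electronic energy between the separate, relaxed molecules of the two sides at B3LYP-D3(BJ)/def2-SVP in the gas phase.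

What happens when you keep the name of the functional and exchange the basis set? You get a 13.1 kcal/mol barrier in electronic energy above the separated molecules at B3LYP-D3(BJ)/6-31G(d)//B3LYP-D3(BJ)/def2-SVP in the gas phase. As for the shift, set against B3LYP-D3(BJ)/def2-SVP, B3LYP-D3(BJ)/6-31G(d)//B3LYP-D3(BJ)/def2-SVP lowers the barrier, counted from the separated molecules, by 1.2 kcal/mol, both in electronic energy in the gas phase.

Next, two levels that share another name. The one with the Pople basis set delivers a 15.1 kcal/mol barrier in electronic energy above the separated molecules at M06-2X/6-31G(d)//B3LYP-D3(BJ)/def2-SVP in the gas phase. Which way is that shift? Set against B3LYP-D3(BJ)/def2-SVP, M06-2X/6-31G(d)//B3LYP-D3(BJ)/def2-SVP moves the barrier, counted from the separated molecules, by 0.8 kcal/mol, which counts as about the same, both in electronic energy in the gas phase. Its partner with the triple-zeta basis set has an 18.8 kcal/mol barrier in electronic energy above the separated molecules at M06-2X/def2-TZVP//B3LYP-D3(BJ)/def2-SVP in the gas phase. Here set against B3LYP-D3(BJ)/def2-SVP, M06-2X/def2-TZVP//B3LYP-D3(BJ)/def2-SVP raises the barrier, counted from the separated molecules, by 4.5 kcal/mol, both in electronic energy in the gas phase. And the reaction energy at this level? The single points leave a reaction energy of -10.9 kcal/mol in electronic energy between the separate, relaxed molecules of the two sides at M06-2X/def2-TZVP//B3LYP-D3(BJ)/def2-SVP in the gas phase.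

Two levels remain, both with the triple-zeta basis set. For one of them, set against B3LYP-D3(BJ)/def2-SVP, PBE0-D3(BJ)/def2-TZVP//B3LYP-D3(BJ)/def2-SVP moves the barrier, counted from the separated molecules, by 0.9 kcal/mol, which counts as about the same, both in electronic energy in the gas phase. For the other, set against B3LYP-D3(BJ)/def2-SVP, ωB97X-D/def2-TZVP//B3LYP-D3(BJ)/def2-SVP raises the barrier, counted from the separated molecules, by 6.3 kcal/mol, both in electronic energy in the gas phase.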